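In `F[CH2:6][C:1][Cl:2]>>F/[CH:6]=[CH:1]\[Cl:2]`, the bond H6-C1 has to form and the bond H6-C6 has to break. The step drawn here, read from left to right, is a 1,2-shift of hydrogen in a singlet carbene. The reactant `F[CH2:6][C:1][Cl:2]` is a chain of two carbons. Its carbene centre C1 has two bonded neighbours as drawn, C6 and the chlorine Cl2, and carries no hydrogen. The adjacent carbon C6 has four bonded neighbours: C1, a fluorine, H6 and a second, unnamed hydrogen. The product `F/[CH:6]=[CH:1]\[Cl:2]` is an ethene with one halogen on each carbon, drawn with the fluorine and the chlorine cis across the double bond. H6 passes from C6 to C1. C6-C1, a single bond in the reactant, rises to a double bond in the product. On the product side C1 has three bonded neighbours, C6, Cl2 and the former H6, and C6 has three as well: C1, the fluorine and the unnamed hydrogen. The geometries come from B3LYP-D3(BJ)/def2-SVP and stay the same at both levels; reaction energies are differences between the reactant and the product, each at its lowest located minimum; the comparison is of electronic energies in the gas phase. At M06-2X/def2-TZVP this step's reaction energy is -58.1 kcal/mol; at ωB97M-V/def2-TZVP it is -55.7 kcal/mol: the reaction energy shifts by +2.4 kcal/mol. Among the 117 steps counted for this class, the same change of level shifts the reaction energy by +2.5 kcal/mol in the median, by +1.8 kcal/mol to +3.1 kcal/mol in eight of ten; this step, one of those counted, lies inside that span. Given a further step of the class, its reaction energy at M06-2X/def2-TZVP plus 2.5 kcal/mol stands for the one at ωB97M-V/def2-TZVP, allowing 0.7 kcal/mol, that span's farthest reach from its median; the margin is on the shift between the two levels alone, not on how accurate either level is. Worked on this step, -58.1 kcal/mol plus 2.5 kcal/mol makes -55.6 kcal/mol, where ωB97M-V/def2-TZVP gives -55.7 kcal/mol, 0.1 kcal/mol away, inside the margin.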